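Look at the drawn reactant `CC/[CH:1]=[CH:4]\[O:7][CH2:3]/[CH:6]=[CH:9]/C` with me. O7 links two unsaturated arms. On one side O7 is bonded to C4, which is doubly bonded to C1, and C1 carries an ethyl group. On the other side O7 is bonded to the methylene carbon C3, next comes the C6 to C9 double bond, and C9 carries a methyl group. What has to happen to reach `CC[C@@H:1]([C@@H:9](C)[CH:6]=[CH2:3])[CH:4]=[O:7]`? C1-C9 forms and O7-C3 breaks. C4-O7 rises to a double bond, as does C3-C6, while C1-C4 drops to a single bond and so does C6-C9. The reacting atoms form a ring of six atoms at the saddle point, in the chair shape.

How high would you place the climb from the structures alone? The forecaster reasoned that the ethyl group on C1 would be pushed into an awkward position of the chair. It thought that the methyl group on C9 would cost next to nothing. The forecaster expected the alkyl groups on both ends to hinder and to help the changing bonds in roughly equal measure, so that the barrier should lie slightly above that of the bare parent ether. For the reaction energy, the forecaster argued that trading the ether bond and an alkene for a carbonyl group and a carbon-carbon single bond should release a good deal of energy, and it expected the swap to a terminal alkene to take a little of that away.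

Now the convention: what follows is electronic energy at ωB97M-V/def2-TZVP on geometries from B3LYP-D3(BJ)/def2-SVP in the gas phase wherever nothing else is named, with each barrier counted from the reactant at its lowest located minimum. For this saddle point the calculation gives a barrier in electronic energy above the reactant at its lowest located minimum at ωB97M-V/def2-TZVP//B3LYP-D3(BJ)/def2-SVP in the gas phase that comes to 31.4 kcal/mol. On the climb, the blind forecast of 29.0 kcal/mol for the barrier in electronic energy above the reactant at its lowest located minimum at ωB97M-V/def2-TZVP//B3LYP-D3(BJ)/def2-SVP in the gas phase lies 2.4 kcal/mol under the calculated value. The two sides are separated by a reaction energy in electronic energy between the separate, relaxed molecules of the two sides at ωB97M-V/def2-TZVP//B3LYP-D3(BJ)/def2-SVP in the gas phase that comes to -15.7 kcal/mol. The blind forecast of -20.0 kcal/mol for the reaction energy in electronic energy between the separate, relaxed molecules of the two sides at ωB97M-V/def2-TZVP//B3LYP-D3(BJ)/def2-SVP in the gas phase lies 4.3 kcal/mol under the calculated value.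

What does the kind of energy do to this barrier? To begin, going from electronic energy to electronic energy with zero-point energy at B3LYP-D3(BJ)/def2-SVP in the gas phase lowers the barrier, counted from the reactant at its lowest located minimum, by 1.1 kcal/mol. One kind further, going from electronic energy to enthalpy at B3LYP-D3(BJ)/def2-SVP in the gas phase lowers the barrier, counted from the reactant at its lowest located minimum, by 1.7 kcal/mol. With the harmonic entropy included, going from electronic energy to free energy (harmonic, 1 atm) at B3LYP-D3(BJ)/def2-SVP in the gas phase raises the barrier, counted from the reactant at its lowest located minimum, by 1.5 kcal/mol. In the treatment after Grimme, each vibration's entropy lies between that of a harmonic oscillator and that of a free rotor, closer to the rotor the softer the vibration, while zero-point energy and enthalpy stay harmonic. Handled that way, you obtain a barrier in free energy (low modes after Grimme, 1 atm) above the reactant at its lowest located minimum at ωB97M-V/def2-TZVP//B3LYP-D3(BJ)/def2-SVP in the gas phase that comes to 31.7 kcal/mol. Changing the standard state leaves you with a barrier in free energy (low modes after Grimme, 1 M) above the reactant at its lowest located minimum at ωB97M-V/def2-TZVP//B3LYP-D3(BJ)/def2-SVP in the gas phase that comes to 31.7 kcal/mol.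

And the other levels, on the same geometries? Side by side, with the saddle point and the minima on both sides kept as optimised at B3LYP-D3(BJ)/def2-SVP, the barrier in electronic energy above the reactant at its lowest located minimum in the gas phase comes to 25.7 kcal/mol at B3LYP-D3(BJ)/def2-SVP, 24.1 kcal/mol at B3LYP-D3(BJ)/6-31G(d), 28.9 kcal/mol at PBE0-D3(BJ)/def2-SVP, 32.6 kcal/mol at ωB97X-D/def2-SVP and 31.4 kcal/mol at ωB97M-V/def2-TZVP.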